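The forecaster could see the structures, the bonds that change, the level and the medium. It could see no number of the calculation.

The step as drawn is `C[S@@:6]([S:2][CH3:1])=[O:3]>>[CH2:1]=[S:2].C[S:6][OH:3]`.

As drawn, from left to right, this step is a syn elimination of a thiosulfinate over five centres, giving a thiocarbonyl compound and a sulfenic acid.

What does the drawing itself say? The reactant is a chain: the methyl carbon C1 sits on S2, S2 is joined to S6, and S6 bears O3 and a second methyl group. Three bonds are drawn as changing: H1-O3 forms, while H1-C1 and S2-S6 break. C1-S2 rises to a double bond, and S6-O3 drops to a single bond. The reacting atoms C1, H1, O3, S6 and S2 form a ring of five atoms at the transition state.

What barrier should such a step have? The forecaster pictured O3 reaching back over the sulfur-sulfur bond to pick up H1. It reasoned that this bond would be weak and would stretch easily. It expected the oxygen on S6 to accept a proton readily. The forecaster reasoned that breaking a weak bond should make the step easier. It reasoned that C1 would bring no activation and that the new carbon-sulfur double bond would be unconjugated and weak. The forecaster judged that these opposing points should fix its figure for the barrier.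

What should the transition state look like? The forecaster expected H1 roughly midway between C1 and O3. It expected S2-S6 to be stretched but still interacting. The forecaster judged that breaking and forming should be equally advanced. It concluded that the transition state should be central.

How high is the climb? The level is ωB97M-V/def2-TZVP//B3LYP-D3(BJ)/def2-SVP in the gas phase and the energies are given in electronic energy with zero-point energy, unless something else is named; a barrier is counted from the reactant at its lowest located minimum. Overall the calculation gives a reaction energy of 23.4 kcal/mol in electronic energy with zero-point energy between the separate, relaxed molecules of the two sides at ωB97M-V/def2-TZVP//B3LYP-D3(BJ)/def2-SVP in the gas phase. On the way across, the saddle point stands at a 24.9 kcal/mol barrier in electronic energy with zero-point energy above the reactant at its lowest located minimum at ωB97M-V/def2-TZVP//B3LYP-D3(BJ)/def2-SVP in the gas phase. The blind forecast of 30.0 kcal/mol for the barrier in electronic energy with zero-point energy above the reactant at its lowest located minimum at ωB97M-V/def2-TZVP//B3LYP-D3(BJ)/def2-SVP in the gas phase came out 5.1 kcal/mol too high.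

Where does the hydrogen stand at the saddle point? The path opens with an H1-C1 distance of 1.11 Å at the reactant end of the path, and the optimised saddle point has an H1-C1 distance of 1.42 Å at the transition state. On the oxygen side the same structure has an H1-O3 distance of 1.19 Å. The forecast of 1.35 Å for H1-O3 came out 0.16 Å too long. The sulfenic acid side of the path shows an H1-O3 distance of 0.99 Å at the product end of the path.

How far has the sulfur-sulfur bond stretched? The reactant side of the path has an S2-S6 distance of 2.23 Å at the reactant end of the path, and the saddle point shows an S2-S6 distance of 2.58 Å at the transition state. The forecast of 2.65 Å for S2-S6 came out 0.07 Å too long, which counts as a hit.

What do the electrons do meanwhile? Bond orders are Wiberg bond orders in the IAO basis and charges are IAO charges, at B3LYP-D3(BJ)/def2-SVP. The computed structure has H1-C1 with a bond order of 0.40 at the transition state and H1-O3 with a bond order of 0.49 around the migrating hydrogen. Across the ring stands S2-S6 with a bond order of 0.42. The bond order of H1-C1 at the transition state, 0.40, and that of S2-S6, 0.42, are about the same. The two remaining bonds of the ring come in with C1-S2 with a bond order of 1.42 at the transition state and S6-O3 with a bond order of 1.09. On the sulfur that bears the oxygen, the charge goes from 0.96 e on S6 at the reactant end of the path to 0.68 e on S6 at the transition state. On the oxygen it goes from -0.80 e on O3 at the reactant end of the path to -0.64 e on O3 at the transition state.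

How far have the three drawn changes come? H1-O3 has covered 60% of the way to its product bond order, and H1-C1 has covered 61% of the way to its product bond order. S2-S6 has covered 56% of the way to its product bond order. On average the three forming and breaking bonds stand at 59% of their change in bond order. The calculation assigns the step a synchronicity of 0.97 at the transition state. Along the path the bonds change in one stage, and along the path H1-C1 and H1-O3 change together.

What kind of transition state is this, then? The blind forecast that the transition state would be central holds: the transition state is central.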